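The drawn structure is `CCC1=CC(=O)C2=CC(=O)O[C@@H]([O:3][C@H:1]3[C@H:8]([O:11]C(=O)C(C)(C)C)[C@@H:6]([O:2]C(=O)C(C)(C)C)[C@H:10]([O:7]C(=O)C(C)(C)C)[C@@H:4]([CH2:5]OC(=O)C(C)(C)C)[O:9]3)[C@H]12`. At its far end an ethyl group sits on a five-membered enone ring, which is fused to a six-membered unsaturated lactone. The ring oxygen of the lactone leads to an acetal carbon, and from that carbon O3 bridges to C1 of a sugar ring. That ring, C1-C8-C6-C10-C4-O9, has O9 as its ring oxygen, and C1 carries both O9 and O3. Pivalate esters hang from O11 on C8, O2 on C6 and O7 on C10, and a further pivalate sits on the methylene C5 attached to C4. No bond forms or breaks: this is a tetrahydropyran ring moving out of its chair. The ring atoms carry the motion, while the ester arms and the fused bicycle ride along on them. Both geometries and energies stem from OrbMol v2, which is a neural network potential. The drawing leaves open where each ring substituent points and what shape the ring takes at each end of the step. Where do the ring substituents stand at the outset? O3 on C1 is equatorial, O11 on C8 is equatorial, O2 on C6 is equatorial, O7 on C10 is equatorial and C5 on C4 is equatorial in the starting chair. What lies at the two ends of the step? From the chair the ring goes over to a boat-like form. How does the ring pucker along the way? The total pucker of the ring is 0.57 Å in the chair, 0.53 Å at the transition state and 0.70 Å in the boat-like form. The potential aims to copy ωB97M-V/def2-TZVPD. What does the passage cost? Gas-phase electronic energy is meant, counted from the first minimum. The step from the chair has a barrier of 6.9 kcal/mol. The barrier belongs to one initial conformer. The end lies 3.3 kcal/mol above the start, and the boat-like form sits behind a return barrier of 3.6 kcal/mol. The other chair lies beyond this step and was not calculated.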